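Question: along which path does the step `Fc1c(F)c(F)c(/[CH:3]=[CH:7]/[O:9][CH2:5][C:6]#[CH:2])c(F)c1F>>Fc1c(F)c(F)c([C@@H:3]([CH:2]=[C:6]=[CH2:5])[CH:7]=[O:9])c(F)c1F` run, how high is its barrier, and how do the changing bonds behave on the way?

Answer: C3 carries the pentafluorophenyl ring and is double-bonded to C7. C7 is bonded to O9, O9 to the methylene carbon C5, and C5 to C6, which is triple-bonded to the terminal carbon C2. In the drawn product, C3 still carries the ring and is now bonded to C2, C7 is the aldehyde carbon, and C5, C6 and C2 form the allene. The new bond is C3-C2, and O9-C5 breaks. C3-C7 drops to a single bond and C7-O9 rises to a double bond.

As drawn, from left to right, this step is a propargyl Claisen-type [3,3]-sigmatropic rearrangement to an allene.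

The forecaster reasoned that no intermediate should lie on the way, so the path should run in one stage. It expected O9-C5 to change before C3-C2. The forecaster argued that stretching O9-C5 would give two reasonably stabilized fragments, a propargyl cation and an enolate. It thought that the pentafluorophenyl ring would stabilize negative charge on the fragment holding C3, C7 and O9. The forecaster judged that the ring would be roughly a wash for the barrier, which should then stay near the usual height for an unactivated ether of this family. It expected a central transition state, even though forming the aldehyde and the allene should pull it slightly towards the reactant side.

Now the path. For what comes next, unless something else is named, an energy here is an electronic energy at B3LYP-D3(BJ)/def2-SVP in the gas phase, and a barrier is counted from the minimum at the reactant end of the path. The charges are IAO charges and the bond orders are of Wiberg's kind, in the IAO basis.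

Watch C3-C2 and O9-C5: 2% into the stretch of the path in which the bonds change, the electronic energy at B3LYP-D3(BJ)/def2-SVP in the gas phase stands at 16.7 kcal/mol above the minimum at the reactant end of the path; C3-C2 is 2.63 Å long (bond order 0.04), O9-C5 is 1.47 Å long (0.88).

Where does the transition state lie? The transition state lies at 39% of the stretch of the path in which the bonds change. The blind forecast that the transition state would be central does not hold: judged by how far the bond changes have come, the transition state is early.

How high is it? The calculation gives a barrier in electronic energy above the minimum at the reactant end of the path at ωB97M-V/def2-TZVP//B3LYP-D3(BJ)/def2-SVP in the gas phase that comes to 32.3 kcal/mol. Beside it stands a barrier in electronic energy above the minimum at the reactant end of the path at B3LYP-D3(BJ)/def2-SVP in the gas phase that comes to 28.1 kcal/mol. The blind forecast of 30.0 kcal/mol for the barrier in electronic energy above the minimum at the reactant end of the path at B3LYP-D3(BJ)/def2-SVP in the gas phase came out 1.9 kcal/mol too high, which counts as a hit.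

Do O9-C5 and C3-C2 change together or one after the other? O9-C5 is half changed at 40% of the stretch of the path in which the bonds change, and C3-C2 is half changed at 54% of that stretch. As to the sequence, the blind forecast that O9-C5 would change before C3-C2 along the path has the numbers leaning for it: they put O9-C5 ahead, though not by enough on every measure for a firm call.

How many stages does the path have? The forecast that the path would run in one stage holds: the path has a single stage.

Now take C3-C2 and O9-C5 once more: 100% into the stretch of the path in which the bonds change, the electronic energy at B3LYP-D3(BJ)/def2-SVP in the gas phase stands at 2.3 kcal/mol below the minimum at the reactant end of the path; C3-C2 is 1.59 Å long (bond order 0.91), O9-C5 is 2.45 Å long (0.03).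

Still, at 100% of that stretch the path is not yet at its end: the energy there lies 15.0 kcal/mol above the minimum at the product end of the path. The whole step comes with a reaction energy of -17.3 kcal/mol in electronic energy between the minima at the two ends of the path at B3LYP-D3(BJ)/def2-SVP in the gas phase.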